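`COC(=O)c1ccc([C:3]#[N+:6][CH-:9][C:2](OC)=[O:1])cc1>>COC(=O)c1ccc(-[c:3]2[o:1][c:2](OC)[cH:9][n:6]2)cc1`

`CO[C:2](=[O:1])[CH-:9][N+:6]#[C:3]c1ccc(F)cc1>>CO[c:2]1[o:1][c:3](-c2ccc(F)cc2)[n:6][cH:9]1`

As drawn, from left to right, either reaction is a ring closure of a C-acyl nitrile ylide to an oxazole.

The single change between the two structures lies at the para position of the aryl ring: the 4-(methoxycarbonyl)phenyl member carries a methoxycarbonyl group there, the 4-fluorophenyl member a fluorine atom. Everything else is drawn alike in the two reactions, and the atom labels mean the same in both. Each reactant is an open-chain ylide. C3 is joined to N6 by a triple bond, N6 carries the formal positive charge and is bonded to C9, and C9 carries the formal negative charge and one hydrogen. C9 is bonded to C2, the carbonyl carbon of a methyl ester whose carbonyl oxygen is O1. In both reactions one new bond forms, C3-O1, and no bond breaks outright. As drawn, C3-N6 drops to a double bond, C2-O1 drops to a single bond, and C9-C2 rises to a double bond. The aryl ring is bonded to C3, an atom that gains a bond. The substituent that differs stands neither on a reacting atom nor next to one: it sits on the ring carbon opposite the one bonded to C3. Each product is a neutral five-membered oxazole with the ring atoms C3, O1, C2, C9 and N6. In it, C3 bears the aryl ring, C2 the methoxy group of the former ester, and C9 its hydrogen.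

The kind of energy and the level stay the same throughout: electronic energy, at B3LYP-D3(BJ)/def2-SVP; both media use one set of geometries, optimised in the gas phase; at 1.0 kcal/mol or less a gap counts as too close to call; the two barriers have the same kind of zero: the reactant at its lowest located minimum.

For the 4-(methoxycarbonyl)phenyl member the barrier in the gas phase is 6.0 kcal/mol, for the 4-fluorophenyl member it is 7.1 kcal/mol: the two lie 1.1 kcal/mol apart, and the 4-(methoxycarbonyl)phenyl member has the lower barrier.

In a conductor-like polarizable continuum model of acetonitrile one finds a barrier of 8.4 kcal/mol for the 4-(methoxycarbonyl)phenyl member and of 9.3 kcal/mol for the 4-fluorophenyl member; the gap, 0.9 kcal/mol, is too close to call.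

The change from the gas phase to the conductor-like model of acetonitrile moves the 4-(methoxycarbonyl)phenyl member's barrier by +2.4 kcal/mol and the 4-fluorophenyl member's by +2.2 kcal/mol; taken as the 4-fluorophenyl member's barrier less the 4-(methoxycarbonyl)phenyl member's, the gap is +1.1 kcal/mol in the gas phase and +0.9 kcal/mol in the conductor-like model of acetonitrile, a move of 0.2 kcal/mol.

Among 39 counted pairs that 40 reactions of the class form, a single barrier moves by a median of 1.4 kcal/mol, the gap of a pair by a median of 0.5 kcal/mol, signs left aside; eight of ten gaps stay within 1.1 kcal/mol; the order that is called in the gas phase, in 22 pairs, stands in the conductor-like model of acetonitrile in 14, is turned round in none and is too close to call in 8; this pair is among those counted.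

For a further pair of this class, the gap in the gas phase carries over to the conductor-like model of acetonitrile as it is, within 1.1 kcal/mol in eight cases of ten; a barrier by itself moves by 1.4 kcal/mol in the median, at least twice as far as a gap (0.5 kcal/mol); what is counted is what the change of medium does to a pair's gap, not the error of the continuum model.

This pair's own move of the gap, 0.2 kcal/mol, lies within the 1.1 kcal/mol that covers eight cases of ten; the 4-(methoxycarbonyl)phenyl member has the lower barrier in the gas phase; in the conductor-like model of acetonitrile the two are too close to call.

How often such an estimate holds was counted on some computed cases of the class; for further cases it may hold less often.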